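The forecaster in this case could see the structures, the bonds that change, the level and the medium, and it could see no number from the calculation. The reaction as drawn is `[H]/N=[C:3](/C(=C)C)[CH2:1][C:6](=O)[NH2:5]>>O=[C:6]=[CH2:1].[H]/N=[C:3](/C(=C)C)[NH2:5]`. In the reactant `[H]/N=[C:3](\[CH2:1][C:6]([NH2:5])=O)C(=C)C` the methylene carbon C1 joins the imine carbon C3, which also bears the isopropenyl group, to the amide carbon C6, which bears the amino nitrogen N5. The products are ketene `[CH2:1]=[C:6]=O`, which holds C1 and C6, and `[H]/N=[C:3](\[NH2:5])C(=C)C`, in which N5 sits on C3. The imine nitrogen and the isopropenyl group stay on C3 on both sides of the arrow. In the same step C3-N5 forms, C1-C3 breaks, C6-N5 breaks, and C1-C6 rises to a double bond. At the transition state the reacting atoms form a ring of four atoms. The drawn structures show neither the energy of that ring nor its bond lengths.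

The forecaster reasoned that N5 would migrate from C6 to C3 in a concerted four-centre shift while C1-C3 would break. It reasoned that a thermal shift across four centres would be disfavoured by orbital symmetry. The forecaster argued that N5 would have to give up its conjugation with the carbonyl on C6 before it could attack C3. It thought that C3 would be only a modest electrophile. The forecaster judged the ketene end to be an energetically demanding fragment for C1. It concluded that the step would be endothermic, and that this cost would join the intrinsic penalty of the shift in the barrier. C3-N5 and C6-N5 should both be stretched to similar extents at the transition state, with the forming bond the longer of the two. The forecaster pictured a central transition state on the path.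

The calculation can be taken up with the height of the ring. For the energies that enter now, the level is ωB97M-V/def2-TZVP//B3LYP-D3(BJ)/def2-SVP in the gas phase and the energies are given in electronic energy, unless something else is named; a barrier is counted from the minimum at the reactant end of the path. Keeping the structures of the saddle point and of the minima on both sides as B3LYP-D3(BJ)/def2-SVP gave them, the barrier in electronic energy above the minimum at the reactant end of the path in the gas phase is 78.5 kcal/mol at B3LYP-D3(BJ)/def2-SVP, 82.4 kcal/mol at M06-2X/def2-TZVP and 83.3 kcal/mol at ωB97M-V/def2-TZVP. The blind forecast of 50.0 kcal/mol for the barrier in electronic energy above the minimum at the reactant end of the path at ωB97M-V/def2-TZVP//B3LYP-D3(BJ)/def2-SVP in the gas phase came out 33.3 kcal/mol too low.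

Geometry comes next, with the new bond to the nitrogen. The optimised saddle point has C3-N5 at 1.85 Å at the transition state, beside C3-N5 at 1.38 Å at the product end of the path. The blind forecast of 1.90 Å for C3-N5 at the transition state came out 0.05 Å too long, which counts as a hit. The bond that the nitrogen leaves appears as C6-N5 at 1.36 Å at the reactant end of the path, and then as C6-N5 at 1.51 Å at the transition state. The forecast of 1.80 Å for C6-N5 came out 0.29 Å too long. On the carbon side of the ring, the computed structures give C1-C3 at 1.52 Å at the reactant end of the path and C1-C3 at 2.21 Å at the transition state.

To follow the electrons in these bonds, by bond order is meant the Wiberg bond order in the IAO basis, by charge the IAO charge, at B3LYP-D3(BJ)/def2-SVP. The ring at the saddle point holds C3-N5 with a bond order of 0.49 at the transition state, C6-N5 with a bond order of 0.84 and C1-C6 with a bond order of 1.25. The bond order of C1-C3 at the transition state, 0.35, is smaller than that of C6-N5, 0.84. The methylene carbon carries -0.33 e on C1 at the reactant end of the path and -0.48 e on C1 at the transition state. The migrating nitrogen carries -0.48 e on N5 at the reactant end of the path and -0.40 e on N5 at the transition state.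

There remains the place of the saddle point on the path. C3-N5 stands at 41% of its change in bond order, C1-C3 stands at 65% of its change in bond order, and C6-N5 stands at 32% of its change in bond order. At the transition state, C1-C3 is further along than C3-N5. At the transition state, C6-N5 is less advanced than C1-C3, and along the path C1-C3 changes before C6-N5. The three forming and breaking bonds have made 46% of their change in bond order on average at the transition state. The blind forecast that the transition state would be central holds: the transition state is central.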